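Notes to self on the ring closure of `N/[CH:6]=[CH:8]/[CH:3]=[CH:2]/O`. The ring in which the bonds change has four atoms at the saddle point: C6, C8, C3 and C2. In the open chain these four carbons run in a row, with the amino group on C6 at one end and the hydroxy group on C2 at the other. The product is `N[CH:6]1[CH:2](O)[CH:3]=[CH:8]1`, and the whole step written out is `N/[CH:6]=[CH:8]/[CH:3]=[CH:2]/O>>N[CH:6]1[CH:2](O)[CH:3]=[CH:8]1`.

Reading the bonds off the drawings: C2-C6 forms, and that is the one new bond, joining the two chain ends. C6-C8 drops to a single bond. C2-C3 drops to a single bond as well. C3-C8, the single bond in the middle of the chain, rises to a double bond. Nothing breaks outright. The two heteroatom groups stay on their carbons and end up on neighbouring ring atoms, across the new bond.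

The saddle point and the minima on either side of it were optimised at B3LYP-D3(BJ)/def2-SVP, and all other levels are single points on those geometries. What I want to keep for later: how high is the barrier at the geometry's own level, how much does the number move when the level is swapped, and what does each level say about the reaction energy?

Convention for these notes: unless something else is named, an energy here is an electronic energy at B3LYP-D3(BJ)/def2-SVP in the gas phase, and a barrier is counted from the minimum at the reactant end of the path.

For the geometry's own level the calculation gives a barrier of 34.2 kcal/mol in electronic energy above the minimum at the reactant end of the path at B3LYP-D3(BJ)/def2-SVP in the gas phase. For the closure as a whole it gives a reaction energy of 19.1 kcal/mol in electronic energy between the minima at the two ends of the path at B3LYP-D3(BJ)/def2-SVP in the gas phase.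

Now the other levels, one functional at a time. Same functional with the dispersion term left off: the calculation gives a barrier of 34.7 kcal/mol in electronic energy above the minimum at the reactant end of the path at B3LYP/def2-SVP//B3LYP-D3(BJ)/def2-SVP in the gas phase. Set against the starting level, going from B3LYP-D3(BJ)/def2-SVP to B3LYP/def2-SVP//B3LYP-D3(BJ)/def2-SVP, in electronic energy in the gas phase, moves the barrier, counted from the minimum at the reactant end of the path, by 0.6 kcal/mol, which counts as about the same. Alongside it comes a reaction energy of 19.7 kcal/mol in electronic energy between the minima at the two ends of the path at B3LYP/def2-SVP//B3LYP-D3(BJ)/def2-SVP in the gas phase.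

Next functional, and with it the next basis set: the calculation gives a barrier of 34.5 kcal/mol in electronic energy above the minimum at the reactant end of the path at M06-2X/def2-TZVP//B3LYP-D3(BJ)/def2-SVP in the gas phase. For this change, going from B3LYP-D3(BJ)/def2-SVP to M06-2X/def2-TZVP//B3LYP-D3(BJ)/def2-SVP, in electronic energy in the gas phase, moves the barrier, counted from the minimum at the reactant end of the path, by 0.4 kcal/mol, which counts as about the same. For the two end minima it gives a reaction energy of 15.2 kcal/mol in electronic energy between the minima at the two ends of the path at M06-2X/def2-TZVP//B3LYP-D3(BJ)/def2-SVP in the gas phase.

Third functional: the calculation gives a barrier of 33.2 kcal/mol in electronic energy above the minimum at the reactant end of the path at ωB97M-V/def2-TZVP//B3LYP-D3(BJ)/def2-SVP in the gas phase. With it comes a reaction energy of 13.1 kcal/mol in electronic energy between the minima at the two ends of the path at ωB97M-V/def2-TZVP//B3LYP-D3(BJ)/def2-SVP in the gas phase. As for the barrier, going from B3LYP-D3(BJ)/def2-SVP to ωB97M-V/def2-TZVP//B3LYP-D3(BJ)/def2-SVP, in electronic energy in the gas phase, moves the barrier, counted from the minimum at the reactant end of the path, by 1.0 kcal/mol, which counts as about the same.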